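The structures of this case say a good deal on their own, and they deserve a close reading before any energy enters. The step is drawn as `CC[N+:7](=[CH2:9])[O-:1].c1cncc(C[C:5]#[CH:3])c1>>CC[N:7]1[CH2:9][CH:3]=[C:5](Cc2cccnc2)[O:1]1`. In the first partner, N7 bears the formal positive charge and an ethyl group; it is double-bonded to C9, a methylene end, and single-bonded to O1, which bears the formal negative charge. In the second partner, C3 is the terminal carbon of the triple bond and carries one hydrogen, and C5 carries a methylene group that links it to a pyridine ring. The ring nitrogen of the pyridine takes part in none of the drawn bond changes.

As drawn, from left to right, this step is a 1,3-dipolar cycloaddition of a nitrone to an alkyne.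

Two bonds form, C9-C3 and O1-C5, so C3, with its hydrogen, ends up joined to C9, and C5, with its side chain, ends up joined to O1. The drawn product holds a five-membered ring. Its members are N7, C9, C3, C5 and O1. On that side of the arrow, C9-N7 drops to a single bond, C3-C5 is drawn as a double bond, and N7-O1 is drawn single, as it is in the first partner. The ethyl group stays on N7 and the side chain stays on C5. The drawing fixes which atoms end up joined; the heights and positions along the path belong to the calculation.

What follows is electronic energy at B3LYP-D3(BJ)/def2-SVP in the gas phase, with each barrier counted from the complex of the two partners, wherever nothing else is named. The bond orders are of Wiberg's kind, in the IAO basis and the charges are IAO charges. How high is the barrier that the two partners have to pass? The calculation gives a barrier of 14.5 kcal/mol at B3LYP-D3(BJ)/def2-SVP in the gas phase, in electronic energy, above the complex of the two partners. Beside it stands a barrier of 17.7 kcal/mol at ωB97M-V/def2-TZVP//B3LYP-D3(BJ)/def2-SVP in the gas phase, in electronic energy, above the complex of the two partners.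

Where does the transition state lie on the way? 40% of the stretch of the path in which the bonds change lies before the transition state. In the calculation, judged by how far the bond changes have come at the transition state, 31% on average (under 40% early, over 60% late), the transition state is early; the per cent of the stretch says where it lies on the way, which is another measure. The path runs in one stage.

How far apart do C9 and C3, and O1 and C5, stand once the transition state is passed? The point at 51% of the stretch of the path in which the bonds change has an electronic energy at B3LYP-D3(BJ)/def2-SVP in the gas phase of 12.2 kcal/mol above the complex of the two partners, with 2.00 Å for C9-C3 (bond order 0.55), 2.06 Å for O1-C5 (0.42). The same atoms, C9 with C3 and O1 with C5, are the ones to look at again further on, where the point at 96% of that stretch has an energy of -33.8 kcal/mol, with 1.55 Å for C9-C3 (bond order 0.98), 1.49 Å for O1-C5 (0.94).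

The point at 96% of that stretch is not the path's end: its energy stands 9.5 kcal/mol above the minimum at the product end of the path. The step as drawn carries a -43.3 kcal/mol reaction energy at B3LYP-D3(BJ)/def2-SVP in the gas phase, in electronic energy, between the minima at the two ends of the path.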